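The groups around the reacting atoms can be read straight off the drawing: `C[C:1](=[O:7])[N:9](C1OCCO1)[SiH3:4]>>C/[C:1]([O:7][SiH3:4])=[N:9]\C1OCCO1`. As drawn, from left to right, this step is a 1,3-shift of a silyl group from nitrogen to oxygen.

The reactant is an amide with a full set of substituents on its nitrogen. C1 is the carbonyl carbon, and it carries a methyl group, a double bond to O7 and a single bond to N9. O7 has C1 as its one neighbour. N9 has no hydrogen: its three single bonds go to C1, to the silyl group at Si4 and to a ring carbon. Si4 carries three hydrogens, and N9 is its one other neighbour.

The ring on the nitrogen is a saturated ring of five members, three carbons and two oxygens. The carbon that links it to the nitrogen stands between the two ring oxygens, so this carbon bears one hydrogen, both of those oxygens and the nitrogen. The other two ring carbons form a plain two-carbon bridge between the oxygens.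

The changes lie among four atoms: C1, O7, N9 and Si4. Si4-N9 breaks and Si4-O7 forms, which places the silyl group on the oxygen. N9-C1 rises to a double bond, and C1-O7 drops to a single bond. In the product, O7 links C1 to Si4, and N9 bears two neighbours, C1 and the ring carbon. The methyl group stays on C1, and the ring stays on N9.

Counted from the reactant at its lowest located minimum; in this class one molecule passes through the saddle point; all at B3LYP-D3(BJ)/def2-SVP in the gas phase, the geometries and harmonic frequencies too. Zero-point energy is what a molecule's vibrations keep at absolute zero; a barrier takes in its change from starting point to saddle point. A correction of -0.6 kcal/mol leads from 14.8 kcal/mol in electronic energy to 14.2 kcal/mol with zero-point energy. Four in five of 104 counted reactions of the class show a correction from -0.8 kcal/mol to -0.3 kcal/mol, median -0.5 kcal/mol. Taking 0.5 kcal/mol off the electronic barrier of each of these reactions gave the one with zero-point energy to within 0.3 kcal/mol in at least four cases in five: the margin to keep. Here: 14.3 kcal/mol with the median correction, 14.2 kcal/mol by the calculation: 0.1 kcal/mol apart, inside the margin.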